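On seeing `C[N+:9](=[CH2:1])[CH2-:4].COC(=O)O[CH:7]=[CH2:2]>>COC(=O)O[C@@H:7]1[CH2:4][N:9](C)[CH2:1][CH2:2]1`, the forecaster reasoned that nothing stabilised the carbon ends C1 and C4 beside the charged nitrogen N9. As drawn, from left to right, this step is a 1,3-dipolar cycloaddition of an azomethine ylide to an alkene. Partner A is `[CH2:1]=[N+:9]([CH2-:4])C`, which bears C1, C4 and N9, and partner B is `[CH2:2]=[CH:7]OC(=O)OC`, which bears C2 and C7. The drawn product `COC(=O)O[C@H:7]1[CH2:2][CH2:1][N:9](C)[CH2:4]1` holds a five-membered ring, in which N9 with its methyl group stands between C1 and C4. The two bonds that form are C1-C2 and C4-C7, and the double bonds C2-C7 and C1-N9 drop to single bonds. The methoxycarbonyloxy group stands on C7.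

The forecaster judged partner A a strongly nucleophilic dipole with a high-lying filled orbital. That orbital should lie close in energy to the empty orbital of partner B. Such a pairing should have a low barrier.

What about the two new bonds? The forecaster argued that the carbonate oxygen would push electron density onto C2 and would leave C7 the more electrophilic carbon. The end C4 should then engage C7 somewhat more advanced. The substituent on C7 was thought to lengthen the forming bond there. The forecaster reasoned that partner A was symmetric and that the alkene was only moderately polarised. Both forming bonds should then come out close in length, with C4-C7 slightly the shorter. With a low barrier and long forming bonds, the transition state should resemble the reactants and should count as early.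

What has to be established before anything else is that the structure in question is a true saddle point. The optimised structure has a single imaginary frequency of 262i cm-1. And what moves across that saddle point? C1-C2 makes up 52% of the stretching of the two forming bonds in the imaginary mode, and C4-C7 makes up 48% of the stretching of the two forming bonds in the imaginary mode.

Next, how high is the climb? Here the level is ωB97M-V/def2-TZVP//B3LYP-D3(BJ)/def2-SVP in the gas phase, energies are told in electronic energy with zero-point energy and a barrier is measured from the separated molecules, save where something else is named. One figure for the climb is a barrier of 3.6 kcal/mol in electronic energy with zero-point energy above the complex of the two partners at ωB97M-V/def2-TZVP//B3LYP-D3(BJ)/def2-SVP in the gas phase. The second figure is a barrier of 0.1 kcal/mol in electronic energy with zero-point energy above the separated molecules at ωB97M-V/def2-TZVP//B3LYP-D3(BJ)/def2-SVP in the gas phase. The blind forecast of 11.0 kcal/mol for the barrier in electronic energy with zero-point energy above the separated molecules at ωB97M-V/def2-TZVP//B3LYP-D3(BJ)/def2-SVP in the gas phase was 10.9 kcal/mol too high. And what does the whole step pay out? The calculation has a reaction energy of -69.7 kcal/mol in electronic energy with zero-point energy between the separate, relaxed molecules of the two sides at ωB97M-V/def2-TZVP//B3LYP-D3(BJ)/def2-SVP in the gas phase.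

Now the geometry, which has to be checked bond by bond. At the transition state the reacting atoms form a ring of five atoms, in the exo arrangement. The optimised structure has C1-C2 measuring 2.51 Å at the transition state. The forecast of 2.28 Å for C1-C2 was 0.23 Å too short. The other forming bond is C4-C7 measuring 2.49 Å. The forecast of 2.22 Å for C4-C7 was 0.27 Å too short. What does a finished bond measure here? The ring of the product has C1-C2 measuring 1.55 Å at the product end of the path and C4-C7 measuring 1.56 Å.

What does reaching the saddle-point shape cost each molecule? The electronic distortion energy of partner B at B3LYP-D3(BJ)/def2-SVP in the gas phase, 3.6 kcal/mol, is smaller than that of partner A, 4.7 kcal/mol. Set against that cost stands an electronic interaction energy of -13.2 kcal/mol between the two distorted partners at the transition state at B3LYP-D3(BJ)/def2-SVP in the gas phase.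

Now to the electrons. Bond orders are Wiberg bond orders in the IAO basis and charges are IAO charges, at B3LYP-D3(BJ)/def2-SVP. How much charge has crossed between the partners at the saddle point? Partner A has given up 0.13 e of charge at the transition state, and partner B has taken up 0.13 e of charge at the transition state.

How far have the bonds themselves come? The new links show C1-C2 with a bond order of 0.24 at the transition state and C4-C7 with a bond order of 0.23. The old framework keeps C1-N9 with a bond order of 1.34, C2-C7 with a bond order of 1.67 and N9-C4 with a bond order of 1.34. One question remains: how do the two new bonds stand against each other, and where does the saddle point lie on the path? At the transition state, C1-C2 and C4-C7 are about equally far along. On average the two forming bonds stand at 19% of their change in bond order at the transition state. The blind forecast that the transition state would be early holds: the transition state is early.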